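`C[C:9](=[O:7])[O:5][CH2:1][CH:8]1CCCC1`

A: Start with the ring of atoms in which the bonds change: H8, C8, C1, O5, C9 and O7. At the saddle point these reacting atoms form a ring of six. The starting ester is `CC(=O)OCC1CCCC1`, with labels `C[C:9](=[O:7])[O:5][CH2:1][CH:8]1CCCC1`.

B: Read the ring off the structure for me.

A: C8 is the ring carbon of the cyclopentane that carries H8. C1 is the methylene group next to it, and O5 links C1 to the acyl carbon C9. O7 is the carbonyl oxygen on C9.

B: And which bonds change?

A: H8-O7 forms. H8-C8 breaks, and C1-O5 breaks. C8-C1 rises to a double bond, O5-C9 rises to a double bond, and C9-O7 drops to a single bond. The products are the acid `CC(=O)O` and the alkene `C=C1CCCC1`, whose double bond stands outside the five-membered carbon ring.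

B: Two molecules from one, then. Where do the geometries come from?

A: The saddle point and the minima on both sides were optimised at B3LYP-D3(BJ)/def2-SVP in the gas phase. Each of the other levels is a single point on those geometries.

B: Then the open questions are these. How high is the barrier at the level of the geometry? How does the number differ at each of the other levels? State the convention before any energy.

A: The convention: unless something else is named, an energy here is an electronic energy at B3LYP-D3(BJ)/def2-SVP in the gas phase, and a barrier is counted from the reactant at its lowest located minimum.

B: Shifts before barriers, please. Begin with the level that has no dispersion term.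

A: For that one, going from B3LYP-D3(BJ)/def2-SVP to B3LYP/6-31G(d)//B3LYP-D3(BJ)/def2-SVP, in electronic energy in the gas phase, raises the barrier, counted from the reactant at its lowest located minimum, by 2.8 kcal/mol.

B: And with the dispersion term in place, in that same basis set?

A: There, going from B3LYP-D3(BJ)/def2-SVP to B3LYP-D3(BJ)/6-31G(d)//B3LYP-D3(BJ)/def2-SVP, in electronic energy in the gas phase, raises the barrier, counted from the reactant at its lowest located minimum, by 2.2 kcal/mol.

B: That leaves the remaining level.

A: For it, going from B3LYP-D3(BJ)/def2-SVP to PBE0-D3(BJ)/def2-TZVP//B3LYP-D3(BJ)/def2-SVP, in electronic energy in the gas phase, raises the barrier, counted from the reactant at its lowest located minimum, by 1.4 kcal/mol.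

B: Now the barriers themselves, in the same order of levels.

A: For this transfer of H8 to O7, the barrier in electronic energy above the reactant at its lowest located minimum in the gas phase, always with the saddle point and the minima on both sides as optimised at B3LYP-D3(BJ)/def2-SVP, comes to 48.2 kcal/mol at B3LYP-D3(BJ)/def2-SVP, 51.1 kcal/mol at B3LYP/6-31G(d), 50.4 kcal/mol at B3LYP-D3(BJ)/6-31G(d) and 49.6 kcal/mol at PBE0-D3(BJ)/def2-TZVP.

B: What of the two sides of the reaction? How do ester and separated products lie to each other?

A: The geometry's own level yields a reaction energy of 17.6 kcal/mol in electronic energy between the separate, relaxed molecules of the two sides at B3LYP-D3(BJ)/def2-SVP in the gas phase. Next comes a reaction energy of 16.4 kcal/mol in electronic energy between the separate, relaxed molecules of the two sides at B3LYP/6-31G(d)//B3LYP-D3(BJ)/def2-SVP in the gas phase.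

B: And the two that are left?

A: With the dispersion term the calculation finds a reaction energy of 20.6 kcal/mol in electronic energy between the separate, relaxed molecules of the two sides at B3LYP-D3(BJ)/6-31G(d)//B3LYP-D3(BJ)/def2-SVP in the gas phase. The series closes with a reaction energy of 16.2 kcal/mol in electronic energy between the separate, relaxed molecules of the two sides at PBE0-D3(BJ)/def2-TZVP//B3LYP-D3(BJ)/def2-SVP in the gas phase.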